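How close can someone get to this transition state and its barrier from the structures alone?

Let us start with what the forecaster had in hand: the drawn structures, the bonds that change, the level and the medium. It saw none of the calculation's numbers. Two molecules meet in this step. Partner A is `[CH2:10]=[CH:9]N(C)C(C)=O`, which bears C9 and C10, and partner B is `C[C:7](=[O:4])[O:5][OH:2]`, which bears O2, H2, O4, O5 and C7. Read off the drawing, O2 ends up in a three-membered ring with C9 and C10, so C10-O2 and C9-O2 form. H2 moves across to O4, so H2-O4 forms and O2-H2 breaks. O2-O5 breaks as well, and the second product is `C[C:7](=[O:5])[OH:4]`. Along the way C10-C9 drops to a single bond, C7-O4 drops to a single bond, and O5-C7 rises to a double bond.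

From these structures the forecaster reasoned that the double bond would attack O2 as a nucleophile. It reasoned that the nitrogen on C9 would donate electron density into the double bond despite sharing its lone pair with the amide carbonyl. The forecaster expected this donation to lower the barrier relative to an unactivated alkene. The forecaster expected the new carbon-oxygen bonds to be still long at the transition state. The forecaster pictured H2 still bonded to O2 there, with O2-H2 stretched only slightly from its normal length. The forecaster concluded that the transition state would be early because the forming bonds would be long and the proton would have hardly moved.

Now let us turn to the calculation, and take the geometry before any energy. The saddle point on this path carries a single imaginary frequency of 426i cm-1. Look at the new bond from O2 to the terminal carbon: the optimised structure has a C10-O2 distance of 2.01 Å at the transition state. The forecast of 1.98 Å for C10-O2 came out 0.03 Å too short, which counts as a hit. For comparison, the finished ring has a C10-O2 distance of 1.43 Å at the product end of the path.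

Next comes the hydrogen. Partner B starts out with an O2-H2 distance of 0.99 Å at the reactant end of the path, and the saddle point has an O2-H2 distance of 1.00 Å at the transition state. The forecast of 1.02 Å for O2-H2 came out 0.02 Å too long, which counts as a hit.

The other ring bond is the next one to look at. C9-O2 at the transition state, 2.41 Å, is longer than C10-O2, 2.01 Å, and the finished ring has a C9-O2 distance of 1.47 Å at the product end of the path. The hydrogen's new partner is O4, and here O2-H2 at the transition state, 1.00 Å, is shorter than H2-O4, 1.67 Å. The remaining bond to look at is O2-O5, which starts with an O2-O5 distance of 1.43 Å at the reactant end of the path and reaches an O2-O5 distance of 1.84 Å at the transition state.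

Distances are one view of a bond. A second view comes from bond orders, and the charges are IAO charges and the bond orders are of Wiberg's kind, in the IAO basis, at B3LYP-D3(BJ)/def2-SVP. On the forming side the saddle point shows C10-O2 with a bond order of 0.36 at the transition state, C9-O2 with a bond order of 0.11 and H2-O4 with a bond order of 0.13. On the breaking side stand O2-O5 with a bond order of 0.51 and O2-H2 with a bond order of 0.73. Set each of these against its whole change from start to finish. C10-O2 stands at 39% of its change in bond order, while O2-O5 stands at 48% of its change in bond order. For the hydrogen, O2-H2 stands at 7% of its change in bond order. The several forming and breaking bonds have made 23% of their change in bond order on average, and the blind forecast that the transition state would be early holds: the transition state is early.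

What about the course of the path itself? The path runs in two stages through a single transition state, with no minimum between them. Along the path C9-O2 lags behind C10-O2, and along the path H2-O4 lags behind O2-O5. The motion across the saddle point can be read from its imaginary mode as well. C10-O2 makes up 49% of the stretching of the several forming and breaking bonds in the imaginary mode, and O2-O5 makes up 34% of the stretching of the several forming and breaking bonds in the imaginary mode.

Now to the energies, where energies are given in electronic energy at ωB97M-V/def2-TZVP//B3LYP-D3(BJ)/def2-SVP in the gas phase, unless something else is named, and a barrier is counted from the separated molecules. The frontier orbitals of the two partners open this part: the calculation places the HOMO of partner A at -6.2 eV at B3LYP-D3(BJ)/def2-SVP and the LUMO of partner B at -0.4 eV at B3LYP-D3(BJ)/def2-SVP. The gap from the HOMO of partner B to the LUMO of partner A at B3LYP-D3(BJ)/def2-SVP, 7.4 eV, is larger than the gap from the HOMO of partner A to the LUMO of partner B at B3LYP-D3(BJ)/def2-SVP, 5.8 eV. The reaction as a whole comes with a -45.9 kcal/mol reaction energy in electronic energy between the separate, relaxed molecules of the two sides at ωB97M-V/def2-TZVP//B3LYP-D3(BJ)/def2-SVP in the gas phase.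

Reaching the saddle point asks both partners to change shape, and they then interact in that shape. The 3.2 kcal/mol of electronic energy to distort partner A, the 27.1 kcal/mol of electronic energy to distort partner B and the electronic interaction energy of -22.5 kcal/mol between them add up to the barrier of 7.8 kcal/mol in electronic energy above the separated molecules at B3LYP-D3(BJ)/def2-SVP in the gas phase.

That leaves the barrier your question began with. The calculation arrives at a barrier in electronic energy above the separated molecules at ωB97M-V/def2-TZVP//B3LYP-D3(BJ)/def2-SVP in the gas phase that comes to 20.6 kcal/mol. The blind forecast of 12.0 kcal/mol for the barrier in electronic energy above the separated molecules at ωB97M-V/def2-TZVP//B3LYP-D3(BJ)/def2-SVP in the gas phase came out 8.6 kcal/mol too low.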